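Let us begin with what the board already tells us, the reaction as drawn: `C[CH2:4][C@@:6](N)(O)/[CH:9]=[NH+:7]\[NH-:5]>>C[CH2:4][NH:5][NH:7]/[CH:9]=[C:6](\N)O`. We start at C6 on the left side. This carbon carries an amino group, a hydroxyl group and an ethyl group, attached through its methylene carbon C4, and its fourth bond goes to C9. C9 has one hydrogen and a double bond to N7. N7 bears a formal positive charge and is bonded to N5, which bears a formal negative charge. So the neighbouring nitrogens carry opposite charges, and the ethyl group sits two atoms away from N7 on the carbon side.

Now we compare the right side. The ethyl group has moved from carbon to nitrogen: C4-N5 forms and C4-C6 breaks. C6-C9 rises to a double bond, and N7-C9 drops to a single bond. C6 keeps its amino and hydroxyl groups, and the product is drawn with no formal charges. At the saddle point the reacting atoms form a ring of five atoms.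

This saddle point and the minima on both sides are optimised at B3LYP-D3(BJ)/def2-SVP, and each of the other levels is a single point on those geometries. How high is the barrier at the geometry's own level? What do the other levels give for this same saddle point, and how far apart do their numbers lie?

Energies are given in electronic energy at B3LYP-D3(BJ)/def2-SVP in the gas phase, unless something else is named, and a barrier is counted from the minimum at the reactant end of the path. We start from a barrier of 51.7 kcal/mol in electronic energy above the minimum at the reactant end of the path at B3LYP-D3(BJ)/def2-SVP in the gas phase. Our next level takes the dispersion term away and keeps the rest of the name. That single point gives a barrier of 53.4 kcal/mol in electronic energy above the minimum at the reactant end of the path at B3LYP/def2-SVP//B3LYP-D3(BJ)/def2-SVP in the gas phase. Now we change functional and basis set together, and the calculation arrives at a barrier of 57.9 kcal/mol in electronic energy above the minimum at the reactant end of the path at M06-2X/def2-TZVP//B3LYP-D3(BJ)/def2-SVP in the gas phase. The remaining functional, on the same basis set as the previous level, gives a barrier of 57.8 kcal/mol in electronic energy above the minimum at the reactant end of the path at ωB97M-V/def2-TZVP//B3LYP-D3(BJ)/def2-SVP in the gas phase.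

Now the two ends of the path. We write down a reaction energy in electronic energy between the minima at the two ends of the path at B3LYP-D3(BJ)/def2-SVP in the gas phase that comes to -11.6 kcal/mol. Beside it goes a reaction energy in electronic energy between the minima at the two ends of the path at B3LYP/def2-SVP//B3LYP-D3(BJ)/def2-SVP in the gas phase that comes to -13.5 kcal/mol. Then we add a reaction energy in electronic energy between the minima at the two ends of the path at M06-2X/def2-TZVP//B3LYP-D3(BJ)/def2-SVP in the gas phase that comes to -13.4 kcal/mol, and our board closes with a reaction energy in electronic energy between the minima at the two ends of the path at ωB97M-V/def2-TZVP//B3LYP-D3(BJ)/def2-SVP in the gas phase that comes to -13.0 kcal/mol.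

What does the dispersion term do to the barrier on its own? At B3LYP-D3(BJ)/def2-SVP, in electronic energy, the D3(BJ) dispersion term lowers the barrier, counted from the minimum at the reactant end of the path, by 1.6 kcal/mol. And how does the next level stand against the geometry's own? In electronic energy in the gas phase, the change from B3LYP-D3(BJ)/def2-SVP to M06-2X/def2-TZVP//B3LYP-D3(BJ)/def2-SVP raises the barrier, counted from the minimum at the reactant end of the path, by 6.1 kcal/mol. What about the remaining level? In electronic energy in the gas phase, the change from B3LYP-D3(BJ)/def2-SVP to ωB97M-V/def2-TZVP//B3LYP-D3(BJ)/def2-SVP raises the barrier, counted from the minimum at the reactant end of the path, by 6.1 kcal/mol.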